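Bonds to keep track of in `[CH3:6][OH:4].COC[C:8](c1cccc(C(F)(F)F)c1)=[O:3]>>[CH2:6]=[O:4].COC[C@@H:8](c1cccc(C(F)(F)F)c1)[OH:3]`: H6-C8 and H4-O3 form, H6-C6 and O4-H4 break. Atom by atom, H6 leaves C6 of the alcohol `[CH3:6][OH:4]` for C8 of the ketone `COC[C:8](=[O:3])c1cccc(C(F)(F)F)c1`, and H4 leaves O4 for O3. C6-O4 rises to a double bond, and that end of the drawing is `C=O`. C8-O3 drops to a single bond, and that end is `COC[C@H:8]([OH:3])c1cccc(C(F)(F)F)c1`. C8 also carries a methoxymethyl group and an aryl ring with a trifluoromethyl group. Neither group has a bond that changes in the drawing. The step drawn here, read from left to right, is an uncatalysed transfer of two hydrogens from an alcohol to a carbonyl group.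

The saddle point and the minima on both sides were optimised at B3LYP-D3(BJ)/def2-SVP, in gas phase. Every other level in these notes is a single point on those geometries, so keep that in mind when rereading. Open questions for later me: how high does the saddle point stand above the separated molecules? What is the energy gap between the two sides of the step? How far do those two numbers differ from level to level? Energies are given in electronic energy at B3LYP-D3(BJ)/def2-SVP in the gas phase, unless something else is named, and a barrier is counted from the separated molecules.

Start at the geometry's own level. The calculation gives a barrier in electronic energy above the separated molecules at B3LYP-D3(BJ)/def2-SVP in the gas phase that comes to 22.0 kcal/mol. The two sides of the step come with a reaction energy in electronic energy between the separate, relaxed molecules of the two sides at B3LYP-D3(BJ)/def2-SVP in the gas phase that comes to 7.3 kcal/mol.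

Now keep the functional and swap only the basis set: what are the two numbers then? One single point yields a barrier in electronic energy above the separated molecules at B3LYP-D3(BJ)/6-31G(d)//B3LYP-D3(BJ)/def2-SVP in the gas phase that comes to 26.4 kcal/mol. Its two sides come with a reaction energy in electronic energy between the separate, relaxed molecules of the two sides at B3LYP-D3(BJ)/6-31G(d)//B3LYP-D3(BJ)/def2-SVP in the gas phase that comes to 8.3 kcal/mol. Set against B3LYP-D3(BJ)/def2-SVP, B3LYP-D3(BJ)/6-31G(d)//B3LYP-D3(BJ)/def2-SVP raises the barrier, counted from the separated molecules, by 4.4 kcal/mol, both in electronic energy in the gas phase. The second basis set yields a barrier in electronic energy above the separated molecules at B3LYP-D3(BJ)/def2-TZVP//B3LYP-D3(BJ)/def2-SVP in the gas phase that comes to 27.3 kcal/mol. Here the two sides come with a reaction energy in electronic energy between the separate, relaxed molecules of the two sides at B3LYP-D3(BJ)/def2-TZVP//B3LYP-D3(BJ)/def2-SVP in the gas phase that comes to 7.6 kcal/mol. Set against B3LYP-D3(BJ)/def2-SVP, B3LYP-D3(BJ)/def2-TZVP//B3LYP-D3(BJ)/def2-SVP raises the barrier, counted from the separated molecules, by 5.3 kcal/mol, both in electronic energy in the gas phase.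

Next, change the functional. Take the basis set of that first single point: what stands there now? The calculation arrives at a barrier in electronic energy above the separated molecules at M06-2X/6-31G(d)//B3LYP-D3(BJ)/def2-SVP in the gas phase that comes to 29.2 kcal/mol. The two sides come with a reaction energy in electronic energy between the separate, relaxed molecules of the two sides at M06-2X/6-31G(d)//B3LYP-D3(BJ)/def2-SVP in the gas phase that comes to 6.8 kcal/mol. Set against B3LYP-D3(BJ)/def2-SVP, M06-2X/6-31G(d)//B3LYP-D3(BJ)/def2-SVP raises the barrier, counted from the separated molecules, by 7.2 kcal/mol, both in electronic energy in the gas phase.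

Last pairing: the basis set of the second single point, under another functional again. This one yields a barrier in electronic energy above the separated molecules at PBE0-D3(BJ)/def2-TZVP//B3LYP-D3(BJ)/def2-SVP in the gas phase that comes to 23.8 kcal/mol. The two sides come with a reaction energy in electronic energy between the separate, relaxed molecules of the two sides at PBE0-D3(BJ)/def2-TZVP//B3LYP-D3(BJ)/def2-SVP in the gas phase that comes to 7.3 kcal/mol. Set against B3LYP-D3(BJ)/def2-SVP, PBE0-D3(BJ)/def2-TZVP//B3LYP-D3(BJ)/def2-SVP raises the barrier, counted from the separated molecules, by 1.8 kcal/mol, both in electronic energy in the gas phase.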